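`C[C:7]1=[C:4](c2ncco2)[CH2:5][S:8](=O)(=O)[CH2:6]1`

The bonds to account for are C5-S8 and C6-S8, in `C[C:7]1=[C:4](c2ncco2)[CH2:5][S:8](=O)(=O)[CH2:6]1>>C[C:7]([C:4](c1ncco1)=[CH2:5])=[CH2:6].O=[S:8]=O`.

The step drawn here, read from left to right, is a cheletropic loss of sulfur dioxide from a 3-sulfolene to a diene.

What stands on the left? One molecule, `C[C:7]1=[C:4](c2ncco2)[CH2:5][S:8](=O)(=O)[CH2:6]1`: a five-membered ring of four carbons and one sulfur, with one carbon-carbon double bond in the ring and two oxygens doubly bonded to the sulfur. S8 is bonded to the methylene carbons C5 and C6, C5 is bonded to C4, C6 is bonded to C7, and the ring double bond joins C4 and C7.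

What do the reacting carbons carry? C7 bears a methyl group. C4 bears an oxazole ring, attached through the ring carbon that lies between its oxygen and its nitrogen. C5 and C6 each bear two hydrogens.

What stands on the right? Two separate molecules: `C=C(C)C(=C)c1ncco1`, an open-chain diene, and `O=[S:8]=O`, sulfur dioxide, which holds S8 and its two oxygens.

Which bonds are gone, and which are new? C5-S8 and C6-S8 break. C5-C4 rises to a double bond, C7-C6 rises to a double bond, and C4-C7 drops to a single bond. Every pair of atoms joined on the right is already joined on the left.

Only the level of the energy changes: the geometries are those of B3LYP-D3(BJ)/def2-SVP; all energies are electronic energies in the gas phase; by reaction energy is meant the difference between the separate, relaxed molecules of the two sides.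

From B3LYP-D3(BJ)/def2-SVP to ωB97M-V/def2-TZVP this step's reaction energy goes from 12.8 kcal/mol to 20.8 kcal/mol; that is a shift of +8.0 kcal/mol.

Within the class, over 493 counted steps, the shift has a median of +8.8 kcal/mol, eight of ten from +7.6 kcal/mol to +10.1 kcal/mol; this step, one of those counted, lies inside that span.

For a further step of this class, add 8.8 kcal/mol to the value at B3LYP-D3(BJ)/def2-SVP, and the result estimates its reaction energy at ωB97M-V/def2-TZVP; the margin is 1.3 kcal/mol, that span's farthest reach from its median; the margin tells how well the one level can stand in for the other in this class, not how accurate either is.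

Applied to this step, the rule turns 12.8 kcal/mol into 21.6 kcal/mol (plus 8.8 kcal/mol); the calculation at ωB97M-V/def2-TZVP has 20.8 kcal/mol; the difference, 0.8 kcal/mol, is inside the margin.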